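Begin at the reactant end of the path, before any bond has started to change, and take the reaction as drawn: `CC(=O)[C:2]#[N+:5][O-:8].O=[N+]([O-])[CH:7]=[CH2:9]>>CC(=O)[C:2]1=[N:5][O:8][CH2:9][C@H:7]1[N+](=O)[O-]`. The step drawn here, read from left to right, is a 1,3-dipolar cycloaddition of a nitrile oxide to an alkene.

What do you have in front of you at this end? Two molecules. The one is `CC(=O)[C:2]#[N+:5][O-:8]`, the nitrile oxide. Look at its chain of three labelled atoms: C2 is joined to N5 by a triple bond, and N5 is joined to O8. N5 carries a positive formal charge, and O8 a negative one. C2 bears an acetyl group, so the carbonyl carbon of that group stands directly on a reacting atom.

The other molecule is `[CH2:9]=[CH:7][N+](=O)[O-]`, nitroethene, the alkene. Its double bond is C7-C9. Are the two ends alike? They are not. C7 bears the nitro group and one hydrogen, while C9 is a plain methylene end with two hydrogens.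

Now, what has to happen between these atoms? C2 must find C7, and O8 must find C9. The new bond C2-C7 forms, and the new bond O8-C9 forms. That makes two bonds that form, and no bond breaks as drawn. In the same step, C2-N5 drops to a double bond, and C7-C9 drops to a single bond.

What stands at the far end of the path? The product is `CC(=O)[C:2]1=[N:5][O:8][CH2:9][C@H:7]1[N+](=O)[O-]`. Walk around its ring of five atoms: C2, N5, O8, C9, C7, and back to C2. The acetyl group is still on C2, outside the ring, and the nitro group is still on C7, also outside it. C7 keeps one hydrogen and is drawn as a stereocentre, and C9 is now a ring methylene. The formal charges on N5 and O8 are gone, and the nitro group carries its own charges on both sides of the arrow.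

Which atoms carry the groups, then? The new bond C2-C7 joins the two atoms that bear the acetyl and nitro groups, and the new bond O8-C9 joins two atoms that bear neither. At the saddle point the reacting atoms form a ring of five atoms.

Energies are electronic, at B3LYP-D3(BJ)/def2-SVP in the gas phase, counted from the complex of the two partners; how far a bond has come means the share made of its change in Wiberg bond order between the path's two ends. The barrier comes to 14.8 kcal/mol, the reaction energy to -30.7 kcal/mol. The saddle point has C2-C7 at 2.23 Å (bond order 0.30) and O8-C9 at 2.16 Å (bond order 0.29). The 1,461 steps of its class, computed alike, have a median of 26% for how far the two forming bonds have come at the saddle point, and eight of ten lie between 21% and 31%; here it is 31% on the mean: this step lies at the upper edge of that span, within a point of its end. Cut in two at their median reaction energy, -34.6 kcal/mol, these steps part so: the more downhill half has its saddle points at a median of 24%, the other half at 29%: in this class the bonds have come less far at the saddle points of the more downhill steps; this step is of the less downhill half. Beside two other classes computed alike, from the most downhill on, each with its median reaction energy and the median of how far the bonds have come at its saddle points: this step's own class, 1,461 steps: -34.6 kcal/mol, 26%; 45 steps of the kind a 1,3-dipolar cycloaddition of an azimine to an alkene: -26.9 kcal/mol, 39%; 45 steps of the kind a loss of dihydrogen from a cyclohexa-1,4-diene to an arene: -3.4 kcal/mol, 47%. Within 5 points of the median of this step's class: there lie eight of ten or more of its steps, and so much a next step of the class has to allow for; less far the more downhill that next step is. For steps much like this one the more reliable ωB97M-V/def2-TZVP puts the reaction energy about 9 kcal/mol lower than B3LYP-D3(BJ)/def2-SVP does, which would make it about -40 kcal/mol for this step. At ωB97M-V/def2-TZVP the median reaction energy for this step's class would be about -45 kcal/mol in place of -34.6 kcal/mol.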